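How high is the barrier for `[N-:4]=[N+:2]=[O:5].COC[CH:8]=[C:1](C)C>>COC[C@@H:8]1[N:4]=[N:2][O:5][C:1]1(C)C`, and what does its transition state look like?

The forecaster reasoned that nitrous oxide would be a reluctant dipole, with a linear ground state that would have to bend. As drawn, from left to right, this step is a 1,3-dipolar cycloaddition of nitrous oxide to an alkene. Partner A is `[N-:4]=[N+:2]=[O:5]`, which bears N2, N4 and O5, and partner B is `COC[CH:8]=[C:1](C)C`, which bears C1 and C8. Look at the atoms before anything else, and you can read a good deal off the drawing. N2 stands between N4 and O5. C1 carries two methyl groups, and C8 carries a hydrogen and a methoxymethyl group. Two bonds form, O5-C1 and N4-C8, and they close a five-membered ring. O5-N2 drops to a single bond, and C1-C8 drops to a single bond.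

Let us follow the reasoning from those structures, one thought at a time. The forecaster argued that the strong nitrogen-nitrogen and nitrogen-oxygen bonds would resist reorganisation. Partner A should have to distort strongly, and that cost should show up in the barrier. The forecaster expected the filled pi orbital of the alkene to donate into the empty orbital of the dipole. The forecaster reasoned that this polarisation would make N4 the nucleophilic end, attaching to C8, though calling it nucleophilic is probably a mistake, as the terminal nitrogen of nitrous oxide is usually the electrophilic end. O5 should close onto C1, because its two methyl groups would stabilise developing positive character. The forecaster expected a shorter N4-C8 distance and a longer O5-C1 distance at the transition state. The forecaster reasoned that the transition state would sit at the centre of the path, since the distortion would have to be paid before the bonds engaged.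

Now to the calculation, with geometry before energy. It locates a saddle point with a single imaginary frequency of 418i cm-1, and the path runs in one stage. At the oxygen end, the optimised structure has O5-C1 at 2.15 Å at the transition state. The forecast of 2.35 Å for O5-C1 was 0.20 Å too long. At the nitrogen end, the same structure has N4-C8 at 2.03 Å. Concerning that nitrogen-carbon contact, the forecast of 2.15 Å for N4-C8 was 0.12 Å too long, which counts as a hit.

Distances are one measure, and bond orders are another. Bond orders are Wiberg bond orders in the IAO basis and charges are IAO charges, at B3LYP-D3(BJ)/def2-SVP. How far have the bonds come at this point? The bonds that the partners bring with them carry a bond order of 1.39 for O5-N2 at the transition state, a bond order of 2.08 for N4-N2 and a bond order of 1.43 for C1-C8. For the new contacts, the bond order of O5-C1 at the transition state, 0.28, is smaller than that of N4-C8, 0.43. In terms of progress, O5-C1 stands at 32% of its change in bond order at the transition state, and N4-C8 stands at 44% of its change in bond order. On average the two forming bonds stand at 38% of their change in bond order. The blind forecast that the transition state would be central does not hold: the saddle point is early.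

That leaves the energies, so we need the terms of the comparison. The setting, unless another is named: free energy (harmonic, 1 M), ωB97M-V/def2-TZVP//B3LYP-D3(BJ)/def2-SVP, the gas phase, with a barrier measured from the complex of the two partners. Distortion has its price, and the interaction of the partners pays part of it: the 33.4 kcal/mol of electronic energy to distort partner A, the 9.5 kcal/mol of electronic energy to distort partner B and the electronic interaction energy of -21.6 kcal/mol between them add up to the barrier of 21.3 kcal/mol in electronic energy above the separated molecules at B3LYP-D3(BJ)/def2-SVP in the gas phase. For the step as a whole, the calculation has a reaction energy that comes to -6.1 kcal/mol between the minima at the two ends of the path, in free energy (harmonic, 1 M) at ωB97M-V/def2-TZVP//B3LYP-D3(BJ)/def2-SVP in the gas phase. The climb you asked about comes out as a 33.0 kcal/mol barrier above the complex of the two partners, in free energy (harmonic, 1 M) at ωB97M-V/def2-TZVP//B3LYP-D3(BJ)/def2-SVP in the gas phase. The blind forecast of 36.0 kcal/mol for the barrier in free energy (harmonic, 1 M) above the complex of the two partners at ωB97M-V/def2-TZVP//B3LYP-D3(BJ)/def2-SVP in the gas phase was 3.0 kcal/mol too high.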